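Let's start with the drawing: `c1ccc([C:6]#[N+:3][S-:7])cc1.C1CC([CH:9]=[CH2:5])C1>>c1ccc([C:6]2=[N:3][S:7][C@@H:9](C3CCC3)[CH2:5]2)cc1`. Look at the left-hand molecule. A phenyl ring sits on C6, C6 is joined to N3, and N3 is joined to S7. N3 carries a positive formal charge and S7 a negative one. Now look at its partner. A cyclobutane ring sits on C9, which carries one hydrogen, and the other end of the double bond, C5, is a methylene end.

Which bonds must form? Two of them: C6-C5 forms, and S7-C9 forms. C5-C9 drops to a single bond. C6-N3 is drawn triple on the left and double on the right. The product, `c1ccc(C2=NS[C@@H](C3CCC3)C2)cc1`, holds a ring of five atoms, with the phenyl ring and the cyclobutane ring as its substituents.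

The step drawn here, read from left to right, is a 1,3-dipolar cycloaddition of a nitrile sulfide to an alkene.

What, then, do you quote as the barrier of this step? Does the figure stay put when the level of theory changes? And when a continuum medium surrounds the molecules? You need a convention before you can answer: unless the sentence names something else, read every energy as electronic energy at ωB97M-V/def2-TZVP on geometries from B3LYP-D3(BJ)/def2-SVP in the gas phase and every barrier as measured from the separated molecules.

How high is it, then? The calculation arrives at a barrier that comes to 8.1 kcal/mol in electronic energy above the separated molecules at ωB97M-V/def2-TZVP//B3LYP-D3(BJ)/def2-SVP in the gas phase.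

Now keep the geometries and change only the method: on the geometries optimised at B3LYP-D3(BJ)/def2-SVP, the saddle point's and those of the minima on both sides, the barrier in electronic energy above the separated molecules in the gas phase comes to 3.3 kcal/mol at B3LYP-D3(BJ)/def2-SVP, 7.4 kcal/mol at M06-2X/6-31G(d), 2.8 kcal/mol at PBE0-D3(BJ)/def2-SVP, 10.0 kcal/mol at ωB97X-D/def2-TZVP and 8.1 kcal/mol at ωB97M-V/def2-TZVP.

How far does each method sit from the value at the level that made the geometries? Take them one at a time. First, going from B3LYP-D3(BJ)/def2-SVP to M06-2X/6-31G(d)//B3LYP-D3(BJ)/def2-SVP, in electronic energy in the gas phase, raises the barrier, counted from the separated molecules, by 4.1 kcal/mol. Next, going from B3LYP-D3(BJ)/def2-SVP to PBE0-D3(BJ)/def2-SVP//B3LYP-D3(BJ)/def2-SVP, in electronic energy in the gas phase, moves the barrier, counted from the separated molecules, by 0.5 kcal/mol: the two values count as about the same. Then, going from B3LYP-D3(BJ)/def2-SVP to ωB97X-D/def2-TZVP//B3LYP-D3(BJ)/def2-SVP, in electronic energy in the gas phase, raises the barrier, counted from the separated molecules, by 6.7 kcal/mol.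

What about the surroundings? Here are two continuum treatments of one solvent. With the first, going from the gas phase to a conductor-like polarizable continuum model of acetonitrile at B3LYP-D3(BJ)/def2-SVP, in electronic energy, raises the barrier, counted from the separated molecules, by 2.3 kcal/mol. With the second, going from the gas phase to the SMD (solvation model based on density) continuum model of acetonitrile at B3LYP-D3(BJ)/def2-SVP, in electronic energy, raises the barrier, counted from the separated molecules, by 2.7 kcal/mol.

Now you can turn to the other solvent. Again there are two treatments. In the first case, going from the gas phase to a conductor-like polarizable continuum model of toluene at B3LYP-D3(BJ)/def2-SVP, in electronic energy, raises the barrier, counted from the separated molecules, by 1.2 kcal/mol. In the second, going from the gas phase to the SMD (solvation model based on density) continuum model of toluene at B3LYP-D3(BJ)/def2-SVP, in electronic energy, raises the barrier, counted from the separated molecules, by 2.1 kcal/mol.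

And where does the step lead? The path has a reaction energy of -38.1 kcal/mol in electronic energy between the minima at the two ends of the path at B3LYP-D3(BJ)/def2-SVP in the gas phase. The same path shows a reaction energy of -47.1 kcal/mol in electronic energy between the minima at the two ends of the path at ωB97M-V/def2-TZVP//B3LYP-D3(BJ)/def2-SVP in the gas phase.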